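Which groups sit on or next to the reacting atoms in `O=C1CC[N+:1](=[CH2:9])[N-:6]1.CCOC(=O)[C:3]#[CH:7]>>CCOC(=O)[C:3]1=[CH:7][CH2:9][N:1]2CCC(=O)[N:6]21`?

As drawn, from left to right, this step is a 1,3-dipolar cycloaddition of an azomethine imine to an alkyne.

What does the azomethine imine bring to the step? C9 is a methylene end, joined by a double bond to N1, which carries the formal positive charge. N6 is bonded to N1 and carries the formal negative charge, with a carbonyl group next to it. The ring of this molecule has five members.

What does the alkyne bring? It is a terminal alkyne with a triple bond C7-C3. C7 carries the hydrogen, and C3 carries the ethyl ester group through the ester's carbonyl carbon.

Which bonds are new on the product side? Two bonds form. C9-C7 joins the methylene end to the hydrogen-bearing alkyne carbon, and N6-C3 joins the negatively charged nitrogen to the ester-bearing carbon.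

Which bonds are gone? No bond breaks outright. C9-N1 drops to a single bond, and C7-C3 drops to a double bond.

What stands on the product side? One neutral molecule stands there, with two five-membered rings that share the nitrogen-nitrogen bond. Neither N1 nor N6 carries a formal charge in it.

For both reaction energies the reactant side's energy is taken off the product side's: a difference between the separate, relaxed molecules of the two sides; throughout this class two molecules become one; everything here is at B3LYP-D3(BJ)/def2-SVP in the gas phase, the geometries and harmonic frequencies too; each species counts as an ideal gas at 1 atm, 298.15 K. A correction of +18.5 kcal/mol leads from this step's reaction energy of -63.7 kcal/mol in electronic energy to -45.2 kcal/mol in free energy. +15.1 kcal/mol is the entropy term by itself: two freely moving molecules have become one, which trades translation and rotation for vibration; the rest of the correction, +3.4 kcal/mol, is zero-point energy and thermal enthalpy. Across all classes, over 22,021 computed steps in which two molecules become one (none larger than 28 non-hydrogen atoms), the median of the corrections is +18.1 kcal/mol and four in five fall between +16.1 kcal/mol and +19.7 kcal/mol; without a class to go by, the estimate is the electronic reaction energy plus 18.1 kcal/mol, give or take 2.0 kcal/mol. That count is mostly of cycloadditions, though, and a whole class of any kind can lie outside its margin, often at about 15 kcal/mol. For the 137 steps counted in this class alone the correction has a median of +18.1 kcal/mol and spans +16.6 kcal/mol to +19.4 kcal/mol in four cases of five; this step lies inside that range. To estimate the reaction energy in free energy of a further step of this class, add 18.1 kcal/mol to its electronic reaction energy and allow 1.5 kcal/mol, that range's farthest reach from its median; the two margins come from how far the corrections scatter; the error of the level itself is in neither. This step by the coarser rule: -45.6 kcal/mol, against -45.2 kcal/mol from the calculation, a gap of 0.4 kcal/mol, inside that rule's margin of 2.0 kcal/mol. By the class's rule the estimate is -63.7 kcal/mol plus 18.1 kcal/mol, or -45.6 kcal/mol: a gap of 0.4 kcal/mol to the computed -45.2 kcal/mol, inside that rule's margin of 1.5 kcal/mol; on this step neither rule is the closer.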